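How far have the two new bonds come when this step passes its saddle point? The reaction as drawn is `C/[N+:9]([CH2-:3])=[CH:8]\[C:2](C)=O.C/[CH:5]=[N:1]/C>>C[N:9]1[CH2:3][N:1](C)[C@H:5](C)[C@H:8]1[C:2](C)=O`. As drawn, from left to right, this step is a 1,3-dipolar cycloaddition of an azomethine ylide to an imine. Partner A is `[CH2-:3]/[N+:9](C)=[CH:8]/[C:2](C)=O`, which bears C2, C3, C8 and N9, and partner B is `C/[CH:5]=[N:1]/C`, which bears N1 and C5.

C3 is the methylene end of partner A and carries a formal negative charge. N9 carries a formal positive charge and a methyl group, and it is double-bonded to C8. C8 bears the carbonyl group, whose carbon is C2. In partner B, C5 and N1 are joined by a double bond, and each bears a methyl group. Two bonds form, C8-C5 and C3-N1, and they close a ring of five atoms: N9, C3, N1, C5 and C8. C5-N1 and C8-N9 each drop to a single bond. Two questions are open at this stage. How long are the new bonds at the saddle point, and which partner gives up charge on the way there?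

The optimised transition state is exo, with the C2 carbonyl group s-cis to the C8-N9 double bond, and it shows lengths of 2.46 Å for C8-C5 and 2.03 Å for C3-N1 at the transition state. The product has C8-C5 measuring 1.56 Å at the product end of the path and C3-N1 measuring 1.46 Å. To follow the progress of each bond, note that by bond order is meant the Wiberg bond order in the IAO basis, by charge the IAO charge, at B3LYP-D3(BJ)/def2-SVP. The bond order of C3-N1 at the transition state, 0.40, is larger than that of C8-C5, 0.26. C8-C5 stands at 26% of its change in bond order at the transition state, and C3-N1 stands at 39% of its change in bond order. The double bond of partner B shows a bond order of 1.57 for C5-N1. Placed on the path as a whole, the transition state is early, and the path runs in one stage.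

As for the charge, partner A has given up 0.04 e of charge at the transition state, and partner B has taken up 0.04 e of charge at the transition state. At the methylene end, the comparison is between C3 with a charge of -0.23 e at the reactant end of the path and C3 with a charge of -0.11 e at the transition state.

How high is the pass, and where does the step end? For all that concerns energy, unless the sentence names something else, read every energy as free energy (harmonic, 1 M) at PBE0-D3(BJ)/def2-TZVP on geometries from B3LYP-D3(BJ)/def2-SVP in the gas phase and every barrier as measured from the separated molecules. The calculation gives a 16.3 kcal/mol barrier at PBE0-D3(BJ)/def2-TZVP//B3LYP-D3(BJ)/def2-SVP in the gas phase, in free energy (harmonic, 1 M), above the separated molecules. It closes the step with a -30.6 kcal/mol reaction energy at PBE0-D3(BJ)/def2-TZVP//B3LYP-D3(BJ)/def2-SVP in the gas phase, in free energy (harmonic, 1 M), between the separate, relaxed molecules of the two sides.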